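What stays the same on both sides of this step is the entire bonding pattern: every ring, every chain and the acetyl group on the ring nitrogen persist unchanged, and only the orientation of that acetyl group differs. The molecule is `c12[CH2:2][N:1]([C:6](=[O:5])[CH3:4])[CH2:3]C(=O)c1c(C)nn2-c1ccc(C(=O)N)c(NCCCOC)c1`. The motion is a turn about the bond from carbon to nitrogen in a tertiary amide. A benzene ring carries a primary carboxamide and, beside it, a secondary amine with a methoxypropyl chain. The same benzene ring is attached to a pyrazole nitrogen, and the pyrazole, which bears a methyl group, is fused to a further ring containing N1 and a ketone. N1 is bonded to C2, C3 and C6, while C6 holds O5 and the methyl carbon C4. The flanks of N1 are different groups: C2 is a methylene attached directly to a pyrazole carbon, whereas C3 is a methylene attached to the ketone carbon.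

The drawing leaves several matters open. Which flank faces O5 at each end of the turn? Where do C2 and C3 lie when the acetyl group stands halfway round? How far does C6-N1 stretch, and does N1 keep its shape? What does the passage cost in energy? A neural network potential named OrbMol v2 provided both energies and geometries. The benzene ring, its chains and the pyrazole remain spectators here, and the account follows the acetyl group and its ring neighbours.

In the starting form C2 stands on the side of O5, and in the final form C3 does. The torsion O5-C6-N1-C2 reads 63° at the top of the barrier, against about 5° in the starting form and about 180° in the final form. The torsion O5-C6-N1-C3 passes from about 180° in the starting form to -61° at the top of the barrier and to about 0° in the final form. At the top of the barrier C2 and C3 straddle the carbonyl plane and lean toward O5. Attention then passes from the torsions to the atoms of the turning bond. C6-N1 is 1.37 Å in the starting form, 1.45 Å at the top of the barrier and 1.37 Å in the final form. In the starting form the angle sum at N1 is 360°, at the top of the barrier about 330°, in the final form 360°. The remaining bonds at the acetyl carbon complete the geometry. C6-O5 goes from 1.22 Å through 1.20 Å at the top of the barrier to 1.22 Å. C6-C4 comes to 1.50 Å at the top of the barrier, against 1.51 Å in the starting form and 1.51 Å in the final form. OrbMol v2 imitates ωB97M-V in def2-TZVPD. With the geometry in hand, the energies follow. Numbers mean gas-phase electronic energy, measured from the first minimum. The rotation meets a 15.2 kcal/mol barrier. The path was followed from a single starting conformer. The second minimum sits 1.3 kcal/mol above the first. The final form then faces a barrier of 13.9 kcal/mol for the way back. Just one of the two paths over the top was calculated.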